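In `C[C:3](=[O:2])[CH:7]=[C:8]=[O:6]` the ketene carbon C8 stands next to C7, and C7 carries the acetyl group, with C3 as its carbonyl carbon and O2 as its oxygen. C8 also bears O6. In `c1csc([CH:10]=[O:4])c1` the aldehyde carbon C10 carries the thiophene ring and is double-bonded to O4. The step as drawn is `C[C:3](=[O:2])[CH:7]=[C:8]=[O:6].c1csc([CH:10]=[O:4])c1>>C[C:3]1=[CH:7][C:8](=[O:6])[O:4][C@H:10](c2cccs2)[O:2]1`. As drawn, from left to right, this step is a [4+2] cycloaddition of an alpha-oxoketene with a carbonyl compound to a 1,3-dioxin-4-one.

Two bonds form, O2-C10 and C8-O4. C3-C7 rises to a double bond, while O2-C3, C7-C8 and C10-O4 each drop to a single bond. The new ring of `CC1=CC(=O)O[C@H](c2cccs2)O1` has six atoms.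

From the structures one would expect the two new bonds to differ. The forecaster reasoned that C8 should be strongly electrophilic. It reasoned that the lone pairs of O4 could reach C8 in the plane of the ketene with little reorganization. The forecaster judged that O2 would be only a weak nucleophile. The thiophene ring should moderate C10 as an electrophile. It expected C8-O4 to change ahead of O2-C10 along the path. The forecaster pictured both bonds passing through a single saddle with no discrete intermediate. It expected the transition state to sit midway overall. The forecaster reasoned that the acetyl group would activate the ketene. It expected the in-plane approach to avoid the usual distortion penalty, and that should keep the barrier down.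

As a convention, barriers are counted from the complex of the two partners; unless something else is named they are given in electronic energy, in the gas phase, at B3LYP-D3(BJ)/def2-SVP. Bond orders are Wiberg bond orders in the IAO basis. For the atoms O2, C10, C8 and O4, at 2% of the stretch of the path in which the bonds change the electronic energy at B3LYP-D3(BJ)/def2-SVP in the gas phase is 5.0 kcal/mol above the complex of the two partners, with O2-C10 at 2.44 Å (bond order 0.05), C8-O4 at 2.45 Å (0.06).

Where does the transition state lie? The transition state lies at 42% of the stretch of the path in which the bonds change. The blind forecast that the transition state would be central does not hold: the two forming bonds have made 23% of their change in bond order at the transition state, on average: by that measure (under 40% early, over 60% late) it is early; where it lies on the way, in per cent of the stretch, is another measure.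

How high does the saddle point stand? The calculation gives a barrier in electronic energy above the complex of the two partners at ωB97M-V/def2-TZVP//B3LYP-D3(BJ)/def2-SVP in the gas phase that comes to 10.8 kcal/mol. Beside it comes a barrier in electronic energy above the complex of the two partners at B3LYP-D3(BJ)/def2-SVP in the gas phase that comes to 6.8 kcal/mol. The blind forecast of 14.0 kcal/mol for the barrier in electronic energy above the complex of the two partners at B3LYP-D3(BJ)/def2-SVP in the gas phase was 7.2 kcal/mol too high.

Do the two forming bonds change together or one after the other? The blind forecast that C8-O4 would change before O2-C10 along the path has the numbers leaning its way: they put C8-O4 ahead, though not by enough on every measure for a firm call. Bond by bond, O2-C10 reaches half of its change at 71% of the stretch of the path in which the bonds change, and C8-O4 reaches half of its change at 58% of that stretch.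

How many stages does the path have? The blind forecast that the path would run in one stage holds: the path has a single stage.

Where do O2, C10, C8 and O4 stand past the saddle point? At 77% of the stretch of the path in which the bonds change the electronic energy at B3LYP-D3(BJ)/def2-SVP in the gas phase is 1.6 kcal/mol below the complex of the two partners, with O2-C10 at 1.84 Å (bond order 0.54), C8-O4 at 1.53 Å (0.75). The point at 77% of that stretch is not the path's end: its energy stands 19.0 kcal/mol above the minimum at the product end of the path. The step has a reaction energy of -20.6 kcal/mol in electronic energy between the minima at the two ends of the path at B3LYP-D3(BJ)/def2-SVP in the gas phase.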